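Let us put on the board what the forecaster could see: the two drawn structures, `C[CH:9](C)[CH:1](N)[O:6]O` and `CC(C)(CN)OO`, the list of bonds that change, and the question asked. It could see no energy, no distance and no frequency from any calculation.

We read the drawing ourselves for a moment. C1 carries the amino group and the hydroperoxy group through O6. Its neighbour C9 carries two methyl groups and H9. In the product the two have swapped places. C1-O6 breaks and C9-H9 breaks. C9-O6 forms and C1-H9 forms. The reacting atoms close a ring of four atoms at the saddle point.

Now the reasoning from the structures alone. The forecaster pictured a double shift in which both migrating groups would bridge the bond between the two carbons at once. It reasoned that such a compact arrangement should be costly. The forecaster thought the amino group could feed its lone pair toward C1 as the oxygen leaves. It thought the two methyl groups could support positive character at C9 as H9 departs like a hydride. The forecaster argued that this help should take something off the barrier, but that it could only take off a part of the cost. The forecaster judged that the two sides should lie close in energy, so it expected a central transition state. From that it expected the oxygen to bridge the two carbons about evenly, and it expected the hydrogen to be shared likewise.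

We turn to the optimised saddle point, beginning with the hydrogen. In the reactant we have C9-H9 measuring 1.10 Å at the reactant end of the path. On top of the path we find C9-H9 measuring 1.45 Å at the transition state, and its partner shows C1-H9 measuring 1.46 Å. On this distance, the forecast of 1.35 Å for C9-H9 was 0.10 Å too short, which counts as a hit.

The oxygen is next. It starts with C1-O6 measuring 1.44 Å at the reactant end of the path. At the top the structure has C1-O6 measuring 2.46 Å at the transition state. The forecast of 1.95 Å for C1-O6 was 0.51 Å too short. On the other side of the ring there is C9-O6 measuring 2.24 Å.

How far has each bond come? A convention is needed here: bond orders are Wiberg bond orders in the IAO basis and charges are IAO charges, at B3LYP-D3(BJ)/def2-SVP. For the oxygen, C1-O6 has made 94% of its change in bond order at the transition state, while C9-O6 has made 19% of its change in bond order. For the hydrogen, C9-H9 has made 57% of its change in bond order, and C1-H9 has made 41% of its change in bond order. The motion across the top belongs to a single imaginary frequency of 1223i cm-1. Within that mode, of the stretching of the four forming and breaking bonds in the imaginary mode, C9-H9 makes up 52%, and of the stretching of the four forming and breaking bonds in the imaginary mode, C1-H9 makes up 41%. Over the whole set, on average the four forming and breaking bonds stand at 53% of their change in bond order at the transition state. As to where the saddle point lies along the path, the blind forecast that the transition state would be central holds: this is a central transition state.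

What remains on the board is the height. For the energies, barriers are counted from the minimum at the reactant end of the path; unless something else is named they are given in electronic energy, in the gas phase, at ωB97M-V/def2-TZVP//B3LYP-D3(BJ)/def2-SVP. The two ends of the path are separated by a reaction energy in electronic energy between the minima at the two ends of the path at ωB97M-V/def2-TZVP//B3LYP-D3(BJ)/def2-SVP in the gas phase that comes to 2.4 kcal/mol. The climb itself comes out as a barrier in electronic energy above the minimum at the reactant end of the path at ωB97M-V/def2-TZVP//B3LYP-D3(BJ)/def2-SVP in the gas phase that comes to 80.7 kcal/mol. Against that number, the blind forecast of 55.0 kcal/mol for the barrier in electronic energy above the minimum at the reactant end of the path at ωB97M-V/def2-TZVP//B3LYP-D3(BJ)/def2-SVP in the gas phase was 25.7 kcal/mol too low.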